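Notes to self, reading off the drawing alone: `O=[N+]([O-])c1cccc(-[c:2]2[n:11][n:8][cH:9][n:3][n:7]2)c1.CO[C:4]#[CH:10]>>CO[C:4]1=[CH:10][C@@H:9]2[N:8]=[N:11][C@@:2]1(c1cccc([N+](=O)[O-])c1)[N:7]=[N:3]2`. Reacting atoms and what sits on them: C2 carries the nitrophenyl ring, with the nitro group meta to the ring bond; C9, across the azine ring from C2, carries one hydrogen; C4 carries the methoxy group; C10 carries one hydrogen.

As drawn, from left to right, this step is a Diels-Alder reaction of an azine with an alkyne.

The azine is a tetrazine, a six-membered ring running C2, N11, N8, C9, N3, N7 and back to C2, with its four nitrogens in two adjacent pairs, N11 with N8 and N3 with N7. The alkyne is methoxyacetylene: a methyl ether oxygen on one end of the C4-C10 triple bond, a terminal hydrogen on the other. The product is one bicyclic molecule with C2 and C9 as bridgeheads, linked by three two-atom bridges: C4 and C10, N11 and N8, N7 and N3.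

The new bonds: C2-C4 forms and C9-C10 forms. The methoxy-bearing C4 ends up on the aryl-bearing C2, and the hydrogen-bearing C10 on the hydrogen-bearing C9. No pair of bonded atoms comes apart as drawn. C4-C10 drops to a double bond. N7-N3 rises to a double bond, and N11-N8 rises to a double bond. C2-N7, C2-N11, N3-C9 and N8-C9 drop to a single bond each. In the product C2 has four neighbours, the aryl carbon, C4, N7 and N11; C9 has four too, its hydrogen, C10, N3 and N8.

The two levels differ in how the energy is computed, not in the structures: the geometries are those of B3LYP-D3(BJ)/def2-SVP; each reaction energy is taken between the separate, relaxed molecules of the two sides; the energies are electronic, in the gas phase.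

From M06-2X/def2-TZVP to ωB97M-V/def2-TZVP this step's reaction energy goes from -42.4 kcal/mol to -46.7 kcal/mol, a shift of -4.3 kcal/mol.

In this class, with 182 steps counted, the median shift is -3.1 kcal/mol, with eight of ten between -4.0 kcal/mol and -2.2 kcal/mol; among those counted, this step lies under that span.

For a further step of this class, the reaction energy at ωB97M-V/def2-TZVP is estimated as the one at M06-2X/def2-TZVP less 3.1 kcal/mol; 0.9 kcal/mol is the margin, as far as that span reaches from the median; what the margin covers is the shift's spread among the counted steps, not the error of either level.

For this step the rule yields -42.4 kcal/mol less 3.1 kcal/mol, that is -45.5 kcal/mol; at ωB97M-V/def2-TZVP the calculation gives -46.7 kcal/mol; the difference, 1.2 kcal/mol, is outside the margin; if the 3.1 kcal/mol is left out, the gap comes to 4.3 kcal/mol.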